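In `FC(F)(F)[C:2]#[N+:8][O-:5].C[C:4](C)=[CH2:3]>>C[C:4]1(C)[C:2](C(F)(F)F)=[N:8][O:5][CH2:3]1` the bonds that have to be made are C2-C4 and O5-C3, and the multiple bonds that have to be reduced in order are C2-N8 and C4-C3. The step drawn here, read from left to right, is a 1,3-dipolar cycloaddition of a nitrile oxide to an alkene.

The nitrile oxide `[O-:5][N+:8]#[C:2]C(F)(F)F` offers three reacting atoms in a row: C2, N8 and O5. C2 is joined to N8 by a triple bond and bears a trifluoromethyl group as its one other substituent. N8 carries a formal positive charge and is bonded to C2 and O5 alone. O5 is a terminal oxygen, singly bonded to N8, with a formal negative charge. The alkene `[CH2:3]=[C:4](C)C` offers two reacting atoms, joined by the double bond C4-C3. C3 is a methylene end with two hydrogens. C4 bears two methyl groups and no hydrogen. The two ends of the alkene are drawn differently, and the product as drawn fixes the pairing: C2 bonds to the dimethyl-substituted C4, and O5 bonds to the methylene C3. In the same step C2-N8 drops to a double bond and C4-C3 drops to a single bond. O5-N8 is drawn as a single bond on both sides of the arrow. The trifluoromethyl group and the two methyl groups take part in none of these bond changes. New in the product is a five-membered ring closed through C2-C4 and O5-C3, and it holds no formal charges: C4 now bears four carbon neighbours, and C3 bears an oxygen.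

Counted from the separated molecules; in this class two molecules meet at the saddle point; all at B3LYP-D3(BJ)/def2-SVP, geometries and harmonic frequencies too, as ideal gases at 298.15 K and 1 atm each. Added here are the changes in zero-point energy and thermal enthalpy and the entropy term, which is minus the temperature times the change in entropy. The barrier goes from 9.5 kcal/mol in electronic energy to 23.0 kcal/mol in free energy: by +13.5 kcal/mol. The entropy term alone comes to +13.2 kcal/mol: at the saddle point two molecules move as one unit, and free motion has turned into vibration. 1,460 reactions counted for the class: a median correction of +13.2 kcal/mol, four in five between +11.6 kcal/mol and +14.5 kcal/mol; here it lies inside that range. Adding 13.2 kcal/mol to the electronic barrier of each of these reactions gave the one in free energy to within 1.6 kcal/mol in at least four cases in five: the margin to keep. This reaction's own sum, 22.7 kcal/mol, misses the computed 23.0 kcal/mol by 0.3 kcal/mol: inside the margin.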